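`c1csc([C:8]#[N+:9][O-:3])c1.C[C:7](Br)=[CH2:2]`

The ring in which the bonds change has five atoms, C8, N9, O3, C7 and C2, and the reaction as drawn is `c1csc([C:8]#[N+:9][O-:3])c1.C[C:7](Br)=[CH2:2]>>C[C@:7]1(Br)[O:3][N:9]=[C:8](c2cccs2)[CH2:2]1`. As drawn, from left to right, this step is a 1,3-dipolar cycloaddition of a nitrile oxide to an alkene. In the first molecule, C8 carries the thiophene ring, O3 bears a formal negative charge and N9 a formal positive charge. In the second, C7 carries bromine and a methyl group, and C2 is a methylene end. Two bonds form, C8-C2 and O3-C7, while C2-C7 drops to a single bond and C8-N9 drops from a triple to a double bond. How high is the saddle point on the way to this ring? What becomes of that height when the bare electronic energy gives way to other kinds of energy? And how far apart do the levels of theory stand on identical structures?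

Unless something else is named, an energy here is an electronic energy at ωB97M-V/def2-TZVP on geometries from B3LYP-D3(BJ)/def2-SVP in the gas phase and a barrier is counted from the separated molecules. The step then has a barrier that comes to 14.6 kcal/mol in electronic energy above the separated molecules at ωB97M-V/def2-TZVP//B3LYP-D3(BJ)/def2-SVP in the gas phase. Next in line comes a barrier that comes to 15.2 kcal/mol in electronic energy with zero-point energy above the separated molecules at ωB97M-V/def2-TZVP//B3LYP-D3(BJ)/def2-SVP in the gas phase, and then a barrier that comes to 14.9 kcal/mol in enthalpy above the separated molecules at ωB97M-V/def2-TZVP//B3LYP-D3(BJ)/def2-SVP in the gas phase. On the geometry's own level, going from electronic energy to electronic energy with zero-point energy at B3LYP-D3(BJ)/def2-SVP in the gas phase moves the barrier, counted from the separated molecules, by 0.6 kcal/mol: the two values count as about the same. There too, going from electronic energy to enthalpy at B3LYP-D3(BJ)/def2-SVP in the gas phase moves the barrier, counted from the separated molecules, by 0.3 kcal/mol: the two values count as about the same.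

The quantity that enters the rate constant is the difference between the saddle point and the starting molecules at a given temperature and standard state, with all thermal terms counted. The harmonic treatment of the vibrations leads to a barrier that comes to 27.1 kcal/mol in free energy (harmonic, 1 atm) above the separated molecules at ωB97M-V/def2-TZVP//B3LYP-D3(BJ)/def2-SVP in the gas phase. The treatment of the low modes then brings a barrier that comes to 28.3 kcal/mol in free energy (low modes after Grimme, 1 atm) above the separated molecules at ωB97M-V/def2-TZVP//B3LYP-D3(BJ)/def2-SVP in the gas phase. The other standard state gives a barrier that comes to 25.2 kcal/mol in free energy (harmonic, 1 M) above the separated molecules at ωB97M-V/def2-TZVP//B3LYP-D3(BJ)/def2-SVP in the gas phase for the harmonic vibrations. For the low modes, the same standard state gives a barrier that comes to 26.4 kcal/mol in free energy (low modes after Grimme, 1 M) above the separated molecules at ωB97M-V/def2-TZVP//B3LYP-D3(BJ)/def2-SVP in the gas phase.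

The electronic energy can also be taken from other functionals and basis sets. Level after level on the same structures (the saddle point and the minima on both sides, from B3LYP-D3(BJ)/def2-SVP), the barrier in electronic energy above the separated molecules in the gas phase reads 10.2 kcal/mol at B3LYP-D3(BJ)/def2-SVP, 8.6 kcal/mol at B3LYP-D3(BJ)/6-31G(d), 12.4 kcal/mol at PBE0-D3(BJ)/def2-TZVP, 16.8 kcal/mol at ωB97X-D/def2-TZVP and 14.6 kcal/mol at ωB97M-V/def2-TZVP. Measured against the level of the geometry, from B3LYP-D3(BJ)/def2-SVP to B3LYP-D3(BJ)/6-31G(d)//B3LYP-D3(BJ)/def2-SVP the barrier, counted from the separated molecules, falls by 1.6 kcal/mol; both barriers are in electronic energy in the gas phase. In the same comparison, from B3LYP-D3(BJ)/def2-SVP to PBE0-D3(BJ)/def2-TZVP//B3LYP-D3(BJ)/def2-SVP the barrier, counted from the separated molecules, rises by 2.2 kcal/mol; both barriers are in electronic energy in the gas phase. For the remaining functional, from B3LYP-D3(BJ)/def2-SVP to ωB97X-D/def2-TZVP//B3LYP-D3(BJ)/def2-SVP the barrier, counted from the separated molecules, rises by 6.6 kcal/mol; both barriers are in electronic energy in the gas phase.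

The step ends in the closed ring. It has a reaction energy of -41.0 kcal/mol in electronic energy between the minima at the two ends of the path at B3LYP-D3(BJ)/def2-SVP in the gas phase. The calculation also arrives at a reaction energy of -50.3 kcal/mol in electronic energy between the minima at the two ends of the path at ωB97M-V/def2-TZVP//B3LYP-D3(BJ)/def2-SVP in the gas phase.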